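`CS[C:5](=[S:1])[O:9][C@@:8](C)(CC1OCCO1)[CH3:2]`

Oxygen O9 joins two carbons in the reactant: C5, which also bears the thiocarbonyl sulfur S1 and a methylthio group, and the tertiary carbon C8, which also bears a methyl group, the methyl carbon C2 and a methylene arm ending in a dioxolane ring. The step as drawn is `CS[C:5](=[S:1])[O:9][C@@:8](C)(CC1OCCO1)[CH3:2]>>CS[C:5]([SH:1])=[O:9].C[C:8](CC1OCCO1)=[CH2:2]`. As drawn, from left to right, this step is a Chugaev elimination. H2-C2 breaks, C8-O9 breaks, H2-S1 forms, C2-C8 rises to a double bond, O9-C5 rises to a double bond, and C5-S1 drops to a single bond. At the transition state the reacting atoms form a ring of six atoms.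

The forecaster reasoned that tertiary C8 should stabilize a partial positive charge as C8-O9 lengthens, and that this should lower the barrier relative to a secondary or primary carbon. It reasoned that a methyl hydrogen should be a slightly less favourable site than a more substituted one. The forecaster thought that the large sulfur S1 would reach H2 easily. For the reaction energy, the forecaster argued that a carbonyl in place of a thiocarbonyl should bring a gain. It expected the thiol form of the product to hold that gain back, and it concluded that the products should end below the reactant.

The setting, unless another is named: electronic energy, ωB97M-V/def2-TZVP//B3LYP-D3(BJ)/def2-SVP, the gas phase, with a barrier measured from the reactant at its lowest located minimum. The climb to the saddle point comes out as a barrier of 35.6 kcal/mol at ωB97M-V/def2-TZVP//B3LYP-D3(BJ)/def2-SVP in the gas phase, in electronic energy, above the reactant at its lowest located minimum. The blind forecast of 34.0 kcal/mol for the barrier in electronic energy above the reactant at its lowest located minimum at ωB97M-V/def2-TZVP//B3LYP-D3(BJ)/def2-SVP in the gas phase proved 1.6 kcal/mol too low, which counts as a hit.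

Zero-point energy is the next term, and the saddle point then stands at a barrier of 31.7 kcal/mol at ωB97M-V/def2-TZVP//B3LYP-D3(BJ)/def2-SVP in the gas phase, in electronic energy with zero-point energy, above the reactant at its lowest located minimum. Next comes a barrier of 31.8 kcal/mol at ωB97M-V/def2-TZVP//B3LYP-D3(BJ)/def2-SVP in the gas phase, in enthalpy, above the reactant at its lowest located minimum. Free energy follows with a barrier of 30.7 kcal/mol at ωB97M-V/def2-TZVP//B3LYP-D3(BJ)/def2-SVP in the gas phase, in free energy (harmonic, 1 atm), above the reactant at its lowest located minimum. The treatment of low modes after Grimme gives each vibration an entropy between that of a harmonic oscillator and that of a free rotor, closer to the rotor the softer the vibration, and leaves zero-point energy and enthalpy harmonic. That treatment yields a barrier of 31.2 kcal/mol at ωB97M-V/def2-TZVP//B3LYP-D3(BJ)/def2-SVP in the gas phase, in free energy (low modes after Grimme, 1 atm), above the reactant at its lowest located minimum. For the molar standard state, the harmonic treatment gives a barrier of 30.7 kcal/mol at ωB97M-V/def2-TZVP//B3LYP-D3(BJ)/def2-SVP in the gas phase, in free energy (harmonic, 1 M), above the reactant at its lowest located minimum, and the low-mode treatment gives a barrier of 31.2 kcal/mol at ωB97M-V/def2-TZVP//B3LYP-D3(BJ)/def2-SVP in the gas phase, in free energy (low modes after Grimme, 1 M), above the reactant at its lowest located minimum.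

Back in electronic energy, a second zero for the same saddle point gives a barrier of 34.9 kcal/mol at ωB97M-V/def2-TZVP//B3LYP-D3(BJ)/def2-SVP in the gas phase, in electronic energy, above the minimum at the reactant end of the path.

The path ends with a reaction energy of 10.0 kcal/mol at ωB97M-V/def2-TZVP//B3LYP-D3(BJ)/def2-SVP in the gas phase, in electronic energy, between the minima at the two ends of the path. The same path shows a reaction energy of 8.8 kcal/mol at B3LYP-D3(BJ)/def2-SVP in the gas phase, in electronic energy, between the minima at the two ends of the path. The step carries a reaction energy of 13.0 kcal/mol at ωB97M-V/def2-TZVP//B3LYP-D3(BJ)/def2-SVP in the gas phase, in electronic energy, between the separate, relaxed molecules of the two sides. The blind forecast of -4.0 kcal/mol for the reaction energy in electronic energy between the separate, relaxed molecules of the two sides at ωB97M-V/def2-TZVP//B3LYP-D3(BJ)/def2-SVP in the gas phase proved 17.0 kcal/mol too low.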